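Let us take this case in the order in which a forecaster met it. What could the forecaster see? Only the drawn structures, the list of bonds that change, and the question that was asked. What could it not see? Any energy, any distance, any bond order from the calculation. You are in the same position for the next few minutes, so look at the reactant `C[C:8]1=[CH:4][C:1](=[O:3])[C:6](C)(O)[NH:5]1` with me.

It is a five-membered ring. C6 carries a methyl group and a hydroxyl group, and it is bonded to the nitrogen N5 and to the carbonyl carbon C1. C1 is joined to C4, C4 is doubly bonded to C8, and C8 closes the ring at N5. Now look at the product `C[C:8]1([CH:4]=[C:1]=[O:3])[NH:5][C:6]1(C)O`. The bond C6-C1 breaks, and the bond C6-C8 forms. In the drawing C8-C4 drops to a single bond and C1-C4 rises to a double bond. What is left hanging on C8? A chain of C4, C1 and O3 with two double bonds in a row, outside the new ring of C6, C8 and N5.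

How did the forecast run from there? The forecaster pictured the step as a shift of a saturated carbon from one end of the three-carbon unit to the other. It reasoned that C6 would be partly bonded to both ends at once in a four-centre arrangement, and that the orbital overlap there should be poor. From this the forecaster concluded that the barrier should lie above what pericyclic steps usually cost. The forecaster thought the groups on C6 and the nitrogen could ease the climb somewhat, but it expected the cost to stay high all the same. The forecaster judged the product to be the poorer structure in energy, so it expected a transition state near the product side. For the two partial bonds it guessed that both would be stretched, and that the breaking bond would be the slightly shorter of the two.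

Now the calculation, beginning with the geometry. Four of the six labelled atoms form a ring at the saddle point, and the vibration that carries the molecule across it has a single imaginary frequency of 536i cm-1. Where does the new bond stand? The optimised saddle point has a C6-C8 distance of 1.95 Å at the transition state, on the way to a C6-C8 distance of 1.49 Å at the product end of the path. The blind forecast of 2.15 Å for C6-C8 at the transition state was 0.20 Å too long. And the old bond? It starts from a C6-C1 distance of 1.56 Å at the reactant end of the path, and the saddle point shows a C6-C1 distance of 2.39 Å at the transition state. On this second distance, the forecast of 2.05 Å for C6-C1 was 0.34 Å too short. Set side by side, C6-C1 at the transition state, 2.39 Å, is longer than C6-C8, 1.95 Å.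

How far have the bonds come in electronic terms? A word on the measure: the charges are IAO charges and the bond orders are of Wiberg's kind, in the IAO basis, at B3LYP-D3(BJ)/def2-SVP. By that measure C6-C8 stands at 50% of its change in bond order at the transition state, and C6-C1 stands at 78% of its change in bond order. For the pair, the two forming and breaking bonds have made 64% of their change in bond order on average. As for where the saddle point lies on the path, the blind forecast that the transition state would be late holds: the transition state is late.

You may also ask what the atoms at the two ends of the old bond carry. C6 goes from a charge of 0.28 e on C6 at the reactant end of the path to a charge of 0.19 e on C6 at the transition state. C1 goes from a charge of 0.33 e on C1 at the reactant end of the path to a charge of 0.40 e on C1 at the transition state.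

That leaves the energies, and you need the convention before you hear one: energies are given in electronic energy at ωB97M-V/def2-TZVP//B3LYP-D3(BJ)/def2-SVP in the gas phase, unless something else is named, and a barrier is counted from the minimum at the reactant end of the path. Between the two ends, the computed path has a 40.9 kcal/mol reaction energy in electronic energy between the minima at the two ends of the path at ωB97M-V/def2-TZVP//B3LYP-D3(BJ)/def2-SVP in the gas phase. How high is the climb? The calculation finds a barrier of 89.2 kcal/mol in electronic energy above the minimum at the reactant end of the path at ωB97M-V/def2-TZVP//B3LYP-D3(BJ)/def2-SVP in the gas phase. Here the blind forecast of 58.0 kcal/mol for the barrier in electronic energy above the minimum at the reactant end of the path at ωB97M-V/def2-TZVP//B3LYP-D3(BJ)/def2-SVP in the gas phase was 31.2 kcal/mol too low.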